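`c1n[c:7]([n:2](C)c1-c1ccccc1)[NH:1][C:5]([c:9]1[cH:6]c(-c2ccccn2)[nH][n:3]1)=[O:8]`

Beside the moving bond, C5-N1, sit these groups: on C5 the carbonyl oxygen O8 and a pyrazole ring joined through C9, and on N1 the hydrogen H1 and an imidazole ring joined through C7.

`c1n[c:7]([n:2](C)c1-c1ccccc1)[NH:1][C:5]([c:9]1[cH:6]c(-c2ccccn2)[nH][n:3]1)=[O:8]`

Looking around the rings, the pyrazole has N3 directly beside C9 and carries a pyridine ring on its far side. The imidazole has a methyl on N2, directly beside C7, and a phenyl ring on the carbon next to N2.

The step is a turn about the carbon-nitrogen bond in an N-aryl amide. Everything below comes from a single path over the top, with start and end drawn alike. The energies and structures were taken from a neural network potential, OrbMol v2. Before reading any values, here is what the drawing leaves open. How far does the amide bond stretch on the way over? Does N1 stay open or fold into a pyramid? Does H1 keep its contact with N3? Do the rings ride along passively, or do they turn as well? And what does the climb cost?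

Start with the turning itself, and keep an eye on whoever stands beside O8. The side of O8 is held by C7 in the form it leaves and by H1 in the form it reaches. The torsion angle O8-C5-N1-H1 moves from about 170° through 51° at the saddle to about -10°. The torsion O8-C5-N1-C7 reads -65° at the saddle, against about 10° in the form it leaves and about -155° in the form it reaches. At the saddle point both groups on N1 lean toward O8, one on each face of the carbonyl plane.

Now the bond and the atoms on it. C5-N1 stands at 1.45 Å at the saddle point, against 1.37 Å in the form it leaves and 1.38 Å in the form it reaches. C5-O8 is 1.21 Å in the form it leaves, 1.20 Å in the transition structure and 1.21 Å in the form it reaches. The sum of the three bond angles at N1 is 356° in the form it leaves, about 325° at the transition state and 352° in the form it reaches.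

Next, look across the amide, from its hydrogen to the pyrazole nitrogen. In the form it leaves the contact H1···N3 is 2.3 Å, at the transition state 3.6 Å, in the form it reaches 3.9 Å.

Then the rings, pyrazole to begin with. In the form it leaves the departure from flat about C5-C9 is about 0°, at the saddle point about 5°, in the form it reaches about 20°. Over on the imidazole, at the saddle point the departure from flat about C7-N1 comes to about 70°; it is about 60° in the form it leaves and about 75° in the form it reaches. The group joined through C7-N1 turns as well.

On to the energies, with the housekeeping notes written down beforehand. The potential was trained to match ωB97M-V in def2-TZVPD. Keep that in mind when quoting the values. Gas-phase electronic energy is meant, measured from the first minimum. The path crosses a saddle point 18.7 kcal/mol above the start. The path started from a single initial conformer. The step ends 4.9 kcal/mol above its start. The form at the end of the path faces a return barrier of 13.8 kcal/mol. That completes the walk along this path. Just one of the two ways over the top was computed.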